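The question: how high is the barrier for the step that turns `C=[C:2]=[CH2:5]` and `C[O:3][C:8](=O)CN` into `C=C(CC(=O)CN)OC`, and how far does that number differ from level to level?

In the allene `C=[C:2]=[CH2:5]`, C2 is the central carbon, and C5 is a methylene end joined to it by a double bond. In the ester `C[O:3][C:8](=O)CN`, C8 is the carbonyl carbon. It carries an aminomethyl group and O3, and O3 carries a methyl group. On the way to `C=[C:2]([CH2:5][C:8](=O)CN)[O:3]C`, C5-C8 forms, C2-O3 forms, C8-O3 breaks, and C5-C2 drops to a single bond. The methoxy group thus passes from C8 to C2, while C8 stays a carbonyl carbon and C5 becomes the methylene link between C2 and C8.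

The saddle point and the minima on both sides were optimised at B3LYP-D3(BJ)/def2-SVP, and at the saddle point the reacting atoms C2, C5, C8 and O3 form a ring of four atoms. Every other level is a single point on those geometries.

Two questions are open. How high is the saddle point at the geometry's own level? And what do the other levels give for this same saddle point?

Unless something else is named, an energy here is an electronic energy at B3LYP-D3(BJ)/def2-SVP in the gas phase, and a barrier is counted from the separated molecules. The step has a barrier in electronic energy above the separated molecules at B3LYP-D3(BJ)/def2-SVP in the gas phase that comes to 49.7 kcal/mol.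

The first single point gives a barrier in electronic energy above the separated molecules at B3LYP/def2-SVP//B3LYP-D3(BJ)/def2-SVP in the gas phase that comes to 56.6 kcal/mol. The second single point gives a barrier in electronic energy above the separated molecules at M06-2X/def2-TZVP//B3LYP-D3(BJ)/def2-SVP in the gas phase that comes to 57.1 kcal/mol.

Now the shifts, taken in the same order of levels. At B3LYP-D3(BJ)/def2-SVP, in electronic energy, the D3(BJ) dispersion term lowers the barrier, counted from the separated molecules, by 6.9 kcal/mol. For the remaining level, set against B3LYP-D3(BJ)/def2-SVP, M06-2X/def2-TZVP//B3LYP-D3(BJ)/def2-SVP raises the barrier, counted from the separated molecules, by 7.4 kcal/mol, both in electronic energy in the gas phase.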